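`COC(OC)/[CH:5]=[CH:2]/[CH2:3][N+:6](C)(C)[O-:7]>>COC(OC)[C@@H:5]([CH:2]=[CH2:3])[O:7][N:6](C)C`

`C[N+:6](C)([O-:7])[CH2:3]/[CH:2]=[CH:5]/c1cccc(F)c1>>C[N:6](C)[O:7][C@@H:5](c1cccc(F)c1)[CH:2]=[CH2:3]`

Read from left to right, both reactions drawn here are of one class: each is a [2,3]-Meisenheimer rearrangement of an allylic amine oxide.

What stays the same in both: the amine oxide end and the allyl chain. N6 carries two methyl groups, a positive formal charge and O7, which has the negative formal charge. N6 is also bonded to C3, a methylene carbon, and C3 is bonded to C2, which is joined to C5 by a double bond drawn trans. Bond changes, valid for both reactions: C5-O7 forms, C3-N6 breaks, C5-C2 drops to a single bond and C2-C3 rises to a double bond. N6 and O7 stay bonded to each other, and O7 ends up on C5 while N6 is off the carbon chain.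

One thing is changed: the group on C5, the atom that takes the new bond to oxygen. In the dimethoxymethyl member that group is a saturated carbon bearing two methoxy groups and one hydrogen. In the 3-fluorophenyl member it is a benzene ring bonded directly to C5, with fluorine at the meta position.

Each product is neutral: a dimethylamino group on O7, and on C5 the oxygen, a hydrogen, the changed group and a terminal vinyl group made of C2 and C3. C5 is now a stereocentre, drawn as one configuration.

No lower barrier is named where the two lie within 1.0 kcal/mol; the numbers compared are electronic energies in the gas phase; no structure is optimised anew for either level: the geometries are those of B3LYP-D3(BJ)/def2-SVP; both members' barriers are counted from the reactant at its lowest located minimum.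

At B3LYP-D3(BJ)/def2-SVP the barrier is 9.5 kcal/mol for the dimethoxymethyl member and 9.2 kcal/mol for the 3-fluorophenyl member; the gap, 0.3 kcal/mol, is too close to call.

At ωB97M-V/def2-TZVP one finds a barrier of 18.8 kcal/mol for the dimethoxymethyl member and of 20.4 kcal/mol for the 3-fluorophenyl member; the dimethoxymethyl member's is the lower by 1.6 kcal/mol.

With the change of level the dimethoxymethyl member's barrier moves by +9.3 kcal/mol and the 3-fluorophenyl member's by +11.2 kcal/mol: the gap (the 3-fluorophenyl member's barrier less the dimethoxymethyl member's) goes from -0.3 kcal/mol to +1.6 kcal/mol and so moves by 1.9 kcal/mol.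

For the 68 pairs counted in this class, which 48 reactions make up, the sizes of the moves have these medians: 11.1 kcal/mol for a barrier, 1.0 kcal/mol for a gap; for eight of ten gaps the move is 1.9 kcal/mol or less; where the gap is called at B3LYP-D3(BJ)/def2-SVP, in 37 pairs, the order holds at ωB97M-V/def2-TZVP in 34, turns in none and is too close to call in 3; this pair is among those counted.

Should a further pair of this class come up, the gap at B3LYP-D3(BJ)/def2-SVP stands for the gap at ωB97M-V/def2-TZVP, give or take 1.9 kcal/mol in eight cases of ten; a barrier by itself moves by 11.1 kcal/mol in the median, at least twice as far as a gap (1.0 kcal/mol); what is counted is what the change of level does to a pair's gap, not the error of either level.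

The gap of this pair moves by 1.9 kcal/mol, which lies within the 1.9 kcal/mol that covers eight cases of ten; at B3LYP-D3(BJ)/def2-SVP the two are too close to call; at ωB97M-V/def2-TZVP the dimethoxymethyl member has the lower barrier.

How often such an estimate holds was counted on some computed cases of the class; for further cases it may hold less often.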